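In `CC[CH:6]=[N+:4]=[N-:1]` the carbon C6 carries an ethyl group and one hydrogen; N4 is bonded to C6, and N1 to N4. In `COC[C:7](C)=[S:9]` the carbon C7 carries a methyl group and a methoxymethyl group and is double-bonded to S9. The step as drawn is `CC[CH:6]=[N+:4]=[N-:1].COC[C:7](C)=[S:9]>>CC[C@H:6]1[N:4]=[N:1][C@:7](C)(COC)[S:9]1`. The step drawn here, read from left to right, is a 1,3-dipolar cycloaddition of a diazo compound to a thiocarbonyl group.

Which bonds change? Two bonds form, C6-S9 and N1-C7. The ring of five atoms in `CC[C@H:6]1[N:4]=[N:1][C@:7](C)(COC)[S:9]1` holds C6, N4, N1, C7 and S9. C6-N4 drops to a single bond, and S9-C7 drops to a single bond. The ethyl group stays on C6, and the methyl and methoxymethyl groups stay on C7.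

How high is the saddle point between these two molecules? One saddle point can be quoted as several numbers, so the question has two parts: which kind of energy, and counted from where? The setting, unless another is named: electronic energy, ωB97M-V/def2-TZVP//B3LYP-D3(BJ)/def2-SVP, the gas phase, with a barrier measured from the separated molecules. In that setting the calculation gives a barrier of 3.6 kcal/mol in electronic energy above the separated molecules at ωB97M-V/def2-TZVP//B3LYP-D3(BJ)/def2-SVP in the gas phase.

What happens to this number as the kind of energy changes? Zero-point energy comes first, and the saddle point then has a barrier of 4.8 kcal/mol in electronic energy with zero-point energy above the separated molecules at ωB97M-V/def2-TZVP//B3LYP-D3(BJ)/def2-SVP in the gas phase. With enthalpy the step shows a barrier of 4.4 kcal/mol in enthalpy above the separated molecules at ωB97M-V/def2-TZVP//B3LYP-D3(BJ)/def2-SVP in the gas phase. Harmonic free energy brings a barrier of 17.0 kcal/mol in free energy (harmonic, 1 atm) above the separated molecules at ωB97M-V/def2-TZVP//B3LYP-D3(BJ)/def2-SVP in the gas phase.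

How do the soft vibrations enter? The treatment of low modes after Grimme gives each vibration an entropy between that of a harmonic oscillator and that of a free rotor, closer to the rotor the softer the vibration, while zero-point energy and enthalpy stay harmonic. On this treatment the step shows a barrier of 17.9 kcal/mol in free energy (low modes after Grimme, 1 atm) above the separated molecules at ωB97M-V/def2-TZVP//B3LYP-D3(BJ)/def2-SVP in the gas phase.

The standard state is the last thing to vary. The harmonic free energy now comes to a barrier of 15.1 kcal/mol in free energy (harmonic, 1 M) above the separated molecules at ωB97M-V/def2-TZVP//B3LYP-D3(BJ)/def2-SVP in the gas phase. The low-mode free energy stands at a barrier of 16.0 kcal/mol in free energy (low modes after Grimme, 1 M) above the separated molecules at ωB97M-V/def2-TZVP//B3LYP-D3(BJ)/def2-SVP in the gas phase.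

From where else can the count start? The other starting point is the complex that the two partners form. The saddle point has a barrier of 8.1 kcal/mol in electronic energy above the complex of the two partners at ωB97M-V/def2-TZVP//B3LYP-D3(BJ)/def2-SVP in the gas phase. The harmonic free energy gives a barrier of 10.6 kcal/mol in free energy (harmonic, 1 M) above the complex of the two partners at ωB97M-V/def2-TZVP//B3LYP-D3(BJ)/def2-SVP in the gas phase.

How far apart do the two starting points lie? Counted from the complex of the two partners the barrier in electronic energy at B3LYP-D3(BJ)/def2-SVP in the gas phase is 6.8 kcal/mol higher than counted from the separated molecules. The depth of the complex is no sharp number here: in a double-zeta basis close partners borrow each other's basis functions, and that lowers both the complex and the transition state by a few kcal/mol against the separated molecules.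

Where does the step lead? The step has a reaction energy of -34.7 kcal/mol in electronic energy between the minima at the two ends of the path at ωB97M-V/def2-TZVP//B3LYP-D3(BJ)/def2-SVP in the gas phase. The path shows a reaction energy of -27.8 kcal/mol in electronic energy between the minima at the two ends of the path at B3LYP-D3(BJ)/def2-SVP in the gas phase.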